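`C[C:1](C)=[C:4](O)[NH:8][C:9](N)=O`

Look at the ring in which the bonds change: at the saddle point the reacting atoms C1, C4, N8 and C9 form a ring of four atoms. You can find them in the starting molecule `C[C:1](C)=[C:4](O)[NH:8][C:9](N)=O`. C1 carries two methyl groups and is drawn with a double bond to C4. C4 bears a hydroxyl group and is joined to N8. N8 holds one hydrogen and is tied to C9, the carbonyl carbon, which also carries an amino group.

What does the step do with these four atoms? The whole carbamoyl group changes its place of attachment. N8-C9 breaks. C9-C1 forms. As drawn, C4-C1 drops to a single bond. N8-C4 rises to a double bond. The result is `[H]/[N:8]=[C:4](\O)[C:1](C)(C)[C:9](N)=O`, in which C1 is bonded to two methyl groups, to C4 and to C9, while N8 keeps its hydrogen.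

Now you need a convention before any energy is named, and it is this: energies are given in electronic energy at B3LYP-D3(BJ)/def2-SVP in the gas phase, unless something else is named, and a barrier is counted from the minimum at the reactant end of the path. The saddle point and the minima on both sides of it were optimised at that level, and every other level is a single point on those geometries.

How high is the climb to this four-atom ring, and where does the far end of the path lie? The calculation finds a barrier of 57.6 kcal/mol in electronic energy above the minimum at the reactant end of the path at B3LYP-D3(BJ)/def2-SVP in the gas phase. For the two ends it yields a reaction energy of -3.4 kcal/mol in electronic energy between the minima at the two ends of the path at B3LYP-D3(BJ)/def2-SVP in the gas phase.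

What does the number look like at the other levels? Take the one that shares its basis set with the geometry's own level. There you get a barrier of 57.9 kcal/mol in electronic energy above the minimum at the reactant end of the path at B3LYP/def2-SVP//B3LYP-D3(BJ)/def2-SVP in the gas phase. Set against the starting value, going from B3LYP-D3(BJ)/def2-SVP to B3LYP/def2-SVP//B3LYP-D3(BJ)/def2-SVP, in electronic energy in the gas phase, moves the barrier, counted from the minimum at the reactant end of the path, by 0.4 kcal/mol, which counts as about the same. The same single points come with a reaction energy of -2.0 kcal/mol in electronic energy between the minima at the two ends of the path at B3LYP/def2-SVP//B3LYP-D3(BJ)/def2-SVP in the gas phase.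

And the remaining level? Its single points return a barrier of 56.3 kcal/mol in electronic energy above the minimum at the reactant end of the path at ωB97M-V/def2-TZVP//B3LYP-D3(BJ)/def2-SVP in the gas phase, and for the two ends a reaction energy of -4.8 kcal/mol in electronic energy between the minima at the two ends of the path at ωB97M-V/def2-TZVP//B3LYP-D3(BJ)/def2-SVP in the gas phase. As for the shift of the barrier, going from B3LYP-D3(BJ)/def2-SVP to ωB97M-V/def2-TZVP//B3LYP-D3(BJ)/def2-SVP, in electronic energy in the gas phase, lowers the barrier, counted from the minimum at the reactant end of the path, by 1.3 kcal/mol.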